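`N#C/[CH:6]=[CH:2]/[CH:7]=[CH2:1].C1CC1[CH:8]=[O:4]`

Six atoms make up the ring in which the bonds change at the transition state: C1, C7, C2, C6, O4 and C8. Four of them come from the diene `N#C/[CH:6]=[CH:2]/[CH:7]=[CH2:1]`, an open chain of four carbons with a cyano group at one end. Read along that chain, C1 is a bare methylene end with two hydrogens and a double bond to C7; C7 is joined by a single bond to C2; C2 has a double bond to C6; and C6 carries one hydrogen and the cyano group. The other two ring atoms come from the aldehyde `C1CC1[CH:8]=[O:4]`, where O4 has a double bond to C8, and C8 carries one hydrogen and a cyclopropyl group. As one line, the reaction is `N#C/[CH:6]=[CH:2]/[CH:7]=[CH2:1].C1CC1[CH:8]=[O:4]>>N#C[C@@H:6]1[CH:2]=[CH:7][CH2:1][C@H:8](C2CC2)[O:4]1`. The path in view is the endo one.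

Two new bonds form, and they close the ring. C1-C8 forms between the methylene end of the diene and the aldehyde carbon. C6-O4 forms between the cyano-bearing end of the diene and the aldehyde oxygen. C8-O4 drops to a single bond. In the diene, C1-C7 and C2-C6 each drop to a single bond, and C7-C2 rises to a double bond. Nothing in the drawing breaks outright: each of the three old double bonds stays as a single bond.

The product is `N#C[C@@H:6]1[CH:2]=[CH:7][CH2:1][C@H:8](C2CC2)[O:4]1`, a six-membered ring of five carbons and one oxygen, with one carbon-carbon double bond. That double bond lies between C2 and C7, and C1 is now the ring's one methylene. O4 stands between C6 and C8. The cyano group stays on C6 and the cyclopropyl group stays on C8, and these two ring carbons flank the oxygen. Each of them keeps one hydrogen, and each is drawn as a stereocentre in the product.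

This reaction's class has a card, which rests on 33 reactions of our own computing; each is, as drawn, a hetero-Diels-Alder reaction of a diene with a heterodienophile, and has a path that joins its two ends; all of them are computed here along the path that takes the endo approach, and pair butadiene or a 1-substituted open-chain diene with an aliphatic aldehyde. The level is ωB97M-V/def2-TZVP//B3LYP-D3(BJ)/def2-SVP in the gas phase, the energies are electronic, and a barrier counts from the separated molecules. The card's median barrier is 26.2 kcal/mol, and eight of ten of its barriers lie between 22.6 kcal/mol and 29.4 kcal/mol. With each member left out in turn, the median of the others misses its barrier by 2.4 kcal/mol on the mean and comes within two kcal/mol for 55% of them. Left out in its turn, this reaction is given 26.1 kcal/mol. Computed for this reaction itself, the barrier is 31.1 kcal/mol. Among the card's barriers this one lies over the upper end of the span that holds eight of ten. At 5.0 kcal/mol too low, the estimate's miss is larger than the card's mean error of 2.4 kcal/mol. At the saddle point, for C1-C8 the card's middle eight tenths run from 1.99 Å to 2.15 Å, the card's estimate is 2.06 Å, the calculated length 1.96 Å; for C6-O4 the card's middle eight tenths run from 1.87 Å to 2.05 Å, the card's estimate is 1.97 Å, the calculated length 2.04 Å. Judged by how far the bond changes have come, the transition state is central.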